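The groups on the ring atoms can be read straight from the drawn reaction, `O=[C:3]1[CH2:5]/[C:9](=C\c2ncco2)[O:6]1>>O=[C:3]=[CH2:5].C(c1ncco1)=[C:9]=[O:6]`. The reactant `O=[C:3]1[CH2:5]/[C:9](=C\c2ncco2)[O:6]1` is a lactone whose four-membered ring runs from C3 through C5, C9 and O6 back to C3. C3 is the carbonyl carbon of the lactone: it bears an exocyclic oxygen by a double bond and is joined to the ring oxygen O6. C5 is a methylene carbon with two hydrogens, and it stands between C3 and C9. C9 bears the alkylidene group, an exocyclic double bond to a methine carbon. That methine carbon carries an oxazole ring, attached through the ring carbon that lies between the nitrogen and the oxygen of the oxazole, so the oxazole stands two bonds away from C9. The step drawn here, read from left to right, is a [2+2] cycloreversion of a 4-alkylidene beta-lactone to two ketenes.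

One molecule goes in and two come out. Two bonds of the lactone ring break in this step, C5-C9 and C3-O6, and these are opposite edges of the ring. No bond forms between atoms that were apart in the reactant. The other two ring bonds stay and change their order: C5-C3 rises to a double bond, and O6-C9 rises to a double bond. The piece made of C3 and C5 leaves as the unsubstituted ketene `[CH2:5]=[C:3]=O`. In it C3 keeps its exocyclic oxygen and is now the central carbon of the ketene, while C5 keeps its two hydrogens and is the terminal carbon. The piece made of C9 and O6 leaves as the second ketene, `[O:6]=[C:9]=Cc1ncco1`. In it the former ring oxygen O6 is the ketene oxygen, and C9 is the central carbon, doubly bonded to O6 on one side and to the methine carbon on the other. The methine carbon still bears the oxazole ring, and no bond of the oxazole changes in the step. The two products therefore share the same cumulated chain of carbon, carbon and oxygen, and they differ in the terminal carbon: a methylene carbon in one, a methine carbon with the oxazole ring in the other.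

Counted from the minimum at the reactant end of the path, the energies are electronic, at B3LYP-D3(BJ)/def2-SVP in the gas phase; how far a bond has come is measured by the share made of its change in Wiberg bond order from end to end of the path. The step has a barrier of 38.4 kcal/mol and a reaction energy of +25.0 kcal/mol. The saddle point has C5-C9 at 1.60 Å (bond order 0.80) and C3-O6 at 2.35 Å (bond order 0.13). At the saddle point the two breaking bonds have come 53% of their way on the mean; its class, 53 steps computed alike, has a median of 57%, with eight of ten from 54% to 62%: this step lies at the lower edge of that span, within a point of its end. Halved at the median of their reaction energies, +24.5 kcal/mol, these steps show a median of 60% at the saddle points of the less uphill half and of 56% in the other half: in this class the bonds have come further at the saddle points of the less uphill steps; this step is of the more uphill half. Three classes, computed alike and ordered by their median reaction energies, each with that median and, behind it, the median of how far the bonds have come at its saddle points: a 1,3-dipolar cycloaddition of a nitrile oxide to a nitrile, 59 steps: -52.5 kcal/mol, 21%; a 4 pi electrocyclic ring closure of a pentadienyl cation, 180 steps: -21.1 kcal/mol, 29%; this step's class, 53 steps: +24.5 kcal/mol, 57%. Of every 100 steps of this step's class 0 have the bond in C5-C9's place further along at the saddle point, 98 the one in C3-O6's place, and in 2 the two are level or no call can be made; in this step C3-O6 is the further along. Eight of ten or more of the steps of this step's class keep within 5 points of its median; allow for as much on a next step of the class.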